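Notes to self, one step. What the forecaster could see: the structures, the bonds that change, the level, the medium and what was asked. What it could not see: any number of the calculation.

The reaction as drawn: `C1CC1[N+:8](=[CH2:4])[O-:3].O=[N+]([O-])[C:6]1=[CH:7]CCC1>>O=[N+]([O-])[C@:6]12CCC[C@H:7]1[CH2:4][N:8](C1CC1)[O:3]2`.

The step drawn here, read from left to right, is a 1,3-dipolar cycloaddition of a nitrone to an alkene.

The ring that holds the reacting double bond sits under the dipole's middle atom, and the group on that ring's reacting carbon points away from that atom.

Partner A is `[CH2:4]=[N+:8]([O-:3])C1CC1`, which bears O3, C4 and N8, and partner B is `O=[N+]([O-])[C:6]1=[CH:7]CCC1`, which bears C6 and C7.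

Reading the drawing: C4-C7 forms and O3-C6 forms. The new ring holds five atoms: O3, N8, C4, C7 and C6. C4-N8 drops to a single bond, and C7-C6 drops to a single bond. The nitro group stays on C6, the cyclopropyl group stays on N8, and C7 carries one hydrogen.

The forecaster reasoned that the nitro group made C7 the most electrophilic site, and that C4 would attack there, mistaking C4 for the nucleophilic end, which in a nitrone is the oxygen. The forecaster expected strongly polarized electronic demand to pull the two new bonds out of step. On that view of C4, the forecaster expected C4-C7 to be well advanced, driven by the main donor-acceptor interaction. The forecaster reasoned that O3-C6 should stay long, since C6 would become a quaternary centre carrying the nitro group and the ring. The forecaster thought the nitro group would also stabilize negative charge developing at C6.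

The forecaster judged the barrier by nitrone additions to activated alkenes. The cyclic trisubstituted alkene should add some cost, and the cyclopropyl group on N8 should add little electronically. Counting from the complex should spare part of the cost of organizing two partners, and harmonic free-energy corrections should still add to the barrier. The forecaster concluded that the transition state would be early, with one bond substantially formed and the other still distant.

Now the calculation. It locates a saddle point with a single imaginary frequency of 463i cm-1. In that mode, C4-C7 makes up 92% of the stretching of the two forming bonds in the imaginary mode.

On to the geometry. The optimised transition state has C4-C7 measuring 1.98 Å at the transition state. The forecast of 2.12 Å for C4-C7 came out 0.14 Å too long, which counts as a hit.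

The oxygen side of the ring shows O3-C6 measuring 2.36 Å. The forecast of 2.50 Å for O3-C6 came out 0.14 Å too long, which counts as a hit.

For scale, the path ends with C4-C7 measuring 1.53 Å at the product end of the path and O3-C6 measuring 1.39 Å.

Next the bonding. By bond order is meant the Wiberg bond order in the IAO basis, by charge the IAO charge, at B3LYP-D3(BJ)/def2-SVP. The two new bonds show a C4-C7 bond order of 0.50 at the transition state and an O3-C6 bond order of 0.22. The bonds already present in the partners show a C4-N8 bond order of 1.29, a C7-C6 bond order of 1.38 and an N8-O3 bond order of 1.29. In terms of progress, C4-C7 stands at 49% of its change in bond order, and O3-C6 stands at 21% of its change in bond order. The two forming bonds have made 35% of their change in bond order on average. Along the path C4-C7 changes before O3-C6, and along the path the bonds change in one stage. The blind forecast that the transition state would be early holds: the transition state is early.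

The frontier orbitals come next. The gap from the HOMO of partner B to the LUMO of partner A at B3LYP-D3(BJ)/def2-SVP, 6.9 eV, is larger than the gap from the HOMO of partner A to the LUMO of partner B at B3LYP-D3(BJ)/def2-SVP, 3.7 eV. Between the partners, partner A has given up 0.11 e of charge at the transition state, and partner B has taken up 0.11 e of charge at the transition state.

Now the energies. The setting, unless another is named: free energy (harmonic, 1 M), ωB97M-V/def2-TZVP//B3LYP-D3(BJ)/def2-SVP, the gas phase, with a barrier measured from the complex of the two partners. The electronic distortion energy of partner A at B3LYP-D3(BJ)/def2-SVP in the gas phase, 11.2 kcal/mol, and that of partner B, 11.8 kcal/mol, are about the same. The two partners then meet with an electronic interaction energy of -20.7 kcal/mol between the two distorted partners at the transition state at B3LYP-D3(BJ)/def2-SVP in the gas phase. The step as a whole comes with a reaction energy of -24.8 kcal/mol between the minima at the two ends of the path, in free energy (harmonic, 1 M) at ωB97M-V/def2-TZVP//B3LYP-D3(BJ)/def2-SVP in the gas phase.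

One view of the pass is a barrier that comes to 2.2 kcal/mol above the separated molecules, in electronic energy at B3LYP-D3(BJ)/def2-SVP in the gas phase. The one to keep in mind is a barrier that comes to 19.7 kcal/mol above the complex of the two partners, in free energy (harmonic, 1 M) at ωB97M-V/def2-TZVP//B3LYP-D3(BJ)/def2-SVP in the gas phase. The blind forecast of 18.0 kcal/mol for the barrier in free energy (harmonic, 1 M) above the complex of the two partners at ωB97M-V/def2-TZVP//B3LYP-D3(BJ)/def2-SVP in the gas phase came out 1.7 kcal/mol too low, which counts as a hit.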